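A student asks: how high is the barrier for `N#C[C@]1(c2cc(cc(c2)Cl)Cl)SC[C@H]([N:4](C)C)CS1.C(=O)([CH2:8][Cl:2])NC>>N#C[C@]1(c2cc(Cl)cc(Cl)c2)SC[C@H]([N+:4]([CH2:8]C(=O)NC)(C)C)CS1.[Cl-:2]`, and how long are the two changing bonds at the transition state?

The forecaster pictured the lone pair on N4 attacking C8 from the side opposite Cl2. The change drawn is a substitution of halide by a tertiary amine. Read off the drawing, N4-C8 forms and C8-Cl2 breaks, so the left side shows two neutral molecules and the right side shows a cation with a positive N4 beside a chloride ion. The ring of the substrate has six atoms, two of them sulfur. In the chloroacetamide, C8 is bonded to the amide carbonyl carbon and to Cl2.

The forecaster reasoned that this separation of charge would cost energy. It thought the amide carbonyl next to C8 would help the attack, and it expected the amide hydrogen to turn toward the departing chlorine and ease the barrier further. The two methyl groups and the ring carbon on N4 should oppose the attack. The ring sulfurs and the remote cyano and dichlorophenyl groups should also draw a little electron density from N4. The forecaster reasoned that joining two molecules into one would add a free-energy cost to the electronic barrier. The forecaster expected a late transition state, with the carbon-chlorine bond strongly stretched and the new nitrogen-carbon bond well developed but short of its final length.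

Now we turn to the calculation. The source of both energies and geometries is OrbMol v2, a neural network potential. Numbers mean gas-phase free energy (low modes treated after Grimme, 1 atm and 298 K), counted from the separate molecules, if nothing else is said.

Your first question was the height. The calculation shows a 38.8 kcal/mol barrier. The blind guess of 28.0 kcal/mol for the barrier came out 10.8 kcal/mol too low. The path was followed from a single starting conformer.

Next comes the geometry, and it helps to look at the two outer pictures before the saddle point. The chloroacetamide shows C8-Cl2 measuring 1.79 Å at the path's start. The other side of the step has N4-C8 measuring 1.51 Å at the product end.

Between those two pictures lies the transition state, so let us look at its arrangement around C8, which has an angle N4-C8-Cl2 of 168° at the saddle point. Charges and Wiberg bond orders were taken from GFN2-xTB. The two changing bonds carry N4-C8 with a bond order of 0.40 at the saddle point and C8-Cl2 with a bond order of 0.46. The substrate has given up charge at the saddle point, and the chloroacetamide has taken up charge at the transition state.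

That leaves your second question, the two lengths. On the nitrogen side, the optimised structure shows N4-C8 measuring 1.97 Å at the saddle point. The forecast of 2.00 Å for N4-C8 came out 0.03 Å too long. On the chlorine side stands a C8-Cl2 distance of 2.38 Å at the transition state. The forecast of 2.38 Å for C8-Cl2 came out right to the printed digit. The potential stands in for ωB97M-V in def2-TZVPD.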